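Start with the groups at the reacting atoms, as you see them drawn here: `C/[N+:7]([O-:4])=[CH:2]/c1ccc(F)cc1.FC(F)(F)[C:9]#[CH:1]>>C[N:7]1[O:4][CH:1]=[C:9](C(F)(F)F)[C@@H:2]1c1ccc(F)cc1`. The step drawn here, read from left to right, is a 1,3-dipolar cycloaddition of a nitrone to an alkyne. What do you find on the left? The nitrone carries a methyl group and O4 on N7, and N7 is double-bonded to C2. C2 bears one hydrogen and a fluorophenyl ring, with the fluorine para to the ring carbon bonded to C2. N7 has a formal positive charge, and O4 has a formal negative one. And the second molecule on the left? It is an alkyne, with C9 and C1 joined by the triple bond. C9 bears the trifluoromethyl group, and C1, the terminal carbon, bears one hydrogen. What stands on the right? You see one neutral molecule, with a five-membered ring that runs N7, O4, C1, C9, C2 and back to N7. Which bonds are new? C2-C9 forms, joining the former nitrone carbon to the alkyne carbon that bears the trifluoromethyl group. O4-C1 forms as well, joining the oxygen to the terminal alkyne carbon. Which bonds are gone? As drawn, no pair of bonded atoms comes fully apart. C2-N7 drops to a single bond, and C9-C1, a triple bond on the left, is a double bond on the right. What is new at C2? It has four different neighbours, N7, C9, a hydrogen and the fluorophenyl ring, and the product is drawn with one defined configuration there. The formal charges on N7 and O4 are absent from the right side.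

The geometries come from B3LYP-D3(BJ)/def2-SVP and stay the same at both levels; reaction energies are differences between the separate, relaxed molecules of the two sides; the energies are electronic, in the gas phase. The reaction energy of this step is -45.3 kcal/mol at B3LYP/def2-SVP, -52.8 kcal/mol at B3LYP-D3(BJ)/def2-SVP: a shift of -7.5 kcal/mol. In this class, with 416 steps counted, the median shift is -6.9 kcal/mol, with eight of ten between -8.7 kcal/mol and -5.4 kcal/mol; among those counted, this step lies inside that span. For a further step of this class, the class's rule gives its reaction energy at B3LYP-D3(BJ)/def2-SVP as the one at B3LYP/def2-SVP less 6.9 kcal/mol; the margin is 1.8 kcal/mol (how far the span above reaches from its median); such a margin covers the move from one level to the other and says nothing of the error left at the second. This step by the rule: -45.3 kcal/mol less 6.9 kcal/mol comes to -52.2 kcal/mol; at B3LYP-D3(BJ)/def2-SVP the calculation gives -52.8 kcal/mol; the difference, 0.6 kcal/mol, is inside the margin.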